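Bonds to make and break in `c1cc([N+:6]([CH-:1][CH:4]=[CH2:2])=[CH2:9])ccn1>>c1cc([N:6]2[CH:1]=[CH:4][CH2:2][CH2:9]2)ccn1`: C9-C2 has to be made, and no bond breaks outright. The step drawn here, read from left to right, is a 1,5-electrocyclisation of a C-vinyl azomethine ylide.

Left side, so I can redraw it later. The reactant `[CH2:2]=[CH:4][CH-:1][N+:6](=[CH2:9])c1ccncc1` is an open chain of five heavy atoms, running C9, N6, C1, C4, C2, with a pyridine ring bonded to N6 through the ring carbon opposite the ring nitrogen. N6 carries the formal plus charge and C1 the formal minus, so the molecule is neutral overall. N6 has three neighbours: C9 through a double bond, then C1 and the pyridine carbon through single bonds. C9 is a methylene end. C1 bears one hydrogen and the vinyl group, whose inner carbon is C4, also with one hydrogen, and whose outer carbon is C2, a second methylene end. The two atoms to join are therefore the two ends of the chain, C9 and C2, and neither carries a substituent. The pyridine on N6 is the only group in the molecule beyond hydrogens and the chain itself.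

Three bonds change order in the same step. C1-C4, single as drawn on the left, rises to a double bond. N6-C9 drops to a single bond, and C4-C2 drops to a single bond. The pyridine ring is drawn the same on both sides.

The product `[CH:4]1=[CH:1][N:6](c2ccncc2)[CH2:9][CH2:2]1` has a new five-membered ring, closed by C9-C2 and holding N6, and its formal charges are gone: C9 and C2 are now ring methylene groups, and C1 and C4 each keep one hydrogen on the ring's double bond.

Counted from the reactant at its lowest located minimum: electronic energies, gas phase, geometries from B3LYP-D3(BJ)/def2-SVP throughout. Between B3LYP-D3(BJ)/def2-SVP and B3LYP-D3(BJ)/def2-TZVP this step's barrier moves by +0.5 kcal/mol: from 8.2 kcal/mol to 8.7 kcal/mol. In its class, 93 steps computed alike, the same change comes to +0.5 kcal/mol in the median and to between +0.3 kcal/mol and +1.0 kcal/mol in eight of ten: this step lies inside that span. Between B3LYP-D3(BJ)/def2-SVP and B3LYP-D3(BJ)/def2-TZVP the class's median move is small, +0.5 kcal/mol: on a next step of this class computed alike it is the allowance that counts: 0.5 kcal/mol around the barrier at B3LYP-D3(BJ)/def2-SVP with the median added, as in eight of ten or more of these steps. On this step itself 8.2 kcal/mol with the median added gives 8.7 kcal/mol, 0.0 kcal/mol from the 8.7 kcal/mol at B3LYP-D3(BJ)/def2-TZVP: within that allowance; taken as it is, the barrier at B3LYP-D3(BJ)/def2-SVP misses that at B3LYP-D3(BJ)/def2-TZVP by 0.5 kcal/mol; this step is itself among the 93 steps counted.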